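`C[N:2]1[C:9](=[O:4])[C:1](=O)[C:8](Cl)=[C:6]1c1c(F)c(F)c(F)c(F)c1F>>C/[N:2]=[C:6](\c1c(F)c(F)c(F)c(F)c1F)[C:8](Cl)=[C:1]=O.[C-:9]#[O+:4]`

`COC(=O)c1ccc([C:6]2=[C:8](Cl)[C:1](=O)[C:9](=[O:4])[N:2]2C)cc1>>COC(=O)c1ccc(/[C:6]([C:8](Cl)=[C:1]=O)=[N:2]\C)cc1.[C-:9]#[O+:4]`

The two reactions shown share their class: either one, taken from left to right as drawn, is a loss of carbon monoxide from a pyrrole-2,3-dione to an imidoylketene.

Both reactions have one five-membered ring on the left-hand side and two separate molecules on the right-hand side. In that ring, N2 carries a methyl group and is bonded to C9 and C6; C9 and C1 are adjacent carbonyl carbons, with O4 on C9; C8 carries chlorine and is double-bonded to C6. The right-hand side holds carbon monoxide, made up of C9 and O4, and an open-chain imidoylketene, in which N2 is the imine nitrogen and C8 and C1 are the ketene carbons. The bonds N2-C9 and C9-C1 are gone, and this opens the ring and releases C9 with O4. N2-C6 rises to a double bond, C1-C8 rises to a double bond, and C8-C6 drops to a single bond. C9-O4, a double bond on the left-hand side, is a triple bond on the right-hand side.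

The one group changed is the aryl group on C6, which is pentafluorophenyl in the pentafluorophenyl member and 4-(methoxycarbonyl)phenyl in the 4-(methoxycarbonyl)phenyl member. On each side it sits directly on C6, an atom whose bonds to N2 and C8 change. C6 is a ring atom next to N2 on the left-hand side and the imine carbon on the right-hand side. In the pentafluorophenyl member, two of the five fluorine atoms stand on the ring carbons next to the one attached to C6. In the 4-(methoxycarbonyl)phenyl member, the ester group stands further off, at the ring position opposite that attached carbon.

The four reaction energies are electronic energies, computed for the gas phase; reactants and products keep the structures optimised at B3LYP-D3(BJ)/def2-SVP, at whichever level their energy is computed; which member has the lower, that is the more negative, reaction energy is said only for differences above 1.0 kcal/mol; a reaction energy is, for both members, the difference between the separate, relaxed molecules of the two sides, left-hand side subtracted from right-hand side. For the reaction energy at M06-2X/def2-TZVP the calculation returns 33.8 kcal/mol for the pentafluorophenyl member and 36.7 kcal/mol for the 4-(methoxycarbonyl)phenyl member; the difference comes to 2.9 kcal/mol, and the lower value belongs to the pentafluorophenyl member. At ωB97M-V/def2-TZVP, 33.5 kcal/mol is computed as the reaction energy of the pentafluorophenyl member, 36.0 kcal/mol as that of the 4-(methoxycarbonyl)phenyl member, so that the pentafluorophenyl member lies 2.5 kcal/mol lower. On paper, the 4-(methoxycarbonyl)phenyl member's reaction forwards and the pentafluorophenyl member's backwards add up to an exchange, whose energy is the 4-(methoxycarbonyl)phenyl member's reaction energy less the pentafluorophenyl member's. The pentafluorophenyl member's reaction energy shifts by -0.3 kcal/mol between M06-2X/def2-TZVP and ωB97M-V/def2-TZVP; the 4-(methoxycarbonyl)phenyl member's shifts by -0.7 kcal/mol; the difference between the two changes by 0.4 kcal/mol, from +2.9 kcal/mol to +2.5 kcal/mol. From 139 reactions of this class 202 pairs were formed and counted: this change of level shifts a reaction energy by 0.3 kcal/mol and the difference within a pair by 0.3 kcal/mol, median sizes; in eight pairs out of ten the difference changes by at most 0.7 kcal/mol; 144 pairs can be ranked at M06-2X/def2-TZVP, and at ωB97M-V/def2-TZVP the ranking is unchanged in 136, reversed in none and lost, as too close, in 8; this pair was itself counted. If a further pair from the class is to be judged, take the difference at ωB97M-V/def2-TZVP to be its value at M06-2X/def2-TZVP: within 0.7 kcal/mol of that value eight times out of ten; in 136 of the 144 ranked pairs the lower member stays the same; single reaction energies are shifted no more than differences in this class: 0.3 kcal/mol against 0.3 kcal/mol in the median; whether either level is right in itself, these counts do not say. The rule, applied to this pair, misses by 0.4 kcal/mol, within the 0.7 kcal/mol allowed; the pentafluorophenyl member stays the lower member, at M06-2X/def2-TZVP and at ωB97M-V/def2-TZVP.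

How often such an estimate holds was counted on some computed cases of the class; for further cases it may hold less often.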